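`N1(CCOCC1)[N:4](CNC(=O)c1c(OC)ccc(Cl)c1)[N:3]1[CH2:2][CH2:7][O:1][CH2:5][CH2:6]1`

A: The moving part is the morpholine ring C2-C7-O1-C5-C6-N3, which hangs by N3 from N4 in this molecule: `N1(CCOCC1)[N:4](CNC(=O)c1c(OC)ccc(Cl)c1)[N:3]1[CH2:2][CH2:7][O:1][CH2:5][CH2:6]1`

B: The motion is a morpholine ring moving out of its chair.

A: Where does N4 stand at the start?

B: In the chair, N4 on N3 is equatorial. A chair lies at the start and a twist-boat at the end.

A: What supplied the numbers?

B: The source of the coordinates and energies is a neural network potential, OrbMol v2.

A: The forecaster, holding only the drawing and the motion, began from the familiar cost of taking a saturated ring out of its chair, with the torsions around C2-C7 and C5-C6 passing near eclipse at a half-chair-like crest. Torsions around O1 and N3 looked cheaper than carbon-carbon ones, as oxygen carries no hydrogens and nitrogen only one substituent, while the shorter carbon-oxygen bonds tightened the ring and seemed likely to raise the twist form a little. N4 looked like a crowded centre, bearing the other morpholine ring and the methylene amide arm, with the lone pairs on N3 and N4 roughly perpendicular at the start to limit their repulsion. In the twist-boat, the forecaster reasoned, N3 could change its pyramidal shape and the N3-N4 torsion could readjust, easing gauche crowding between the groups on N4 and the hydrogens on C2 and C6. That flexibility at nitrogen was taken to lower both crest and end point a little against a carbocycle with a comparable substituent. The anisamide arm and its internal hydrogen bond lay distant and were written off as spectators, apart from small noise from relaxation.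

B: The calculation came next. The potential was fitted to ωB97M-V with def2-TZVPD.

A: What happens to the ring along the way?

B: The ring's puckering amplitude is 0.58 Å in the chair, 0.60 Å in the transition state and 0.76 Å in the twist-boat. At the saddle point the total of the bond angles around N3 comes to 338°; it is about 335° in the chair and about 345° in the twist-boat.

A: And the energies?

B: The measure is gas-phase electronic energy, from the first minimum. The ring climbs over an 11.3 kcal/mol barrier. One initial conformer underlies the barrier. The end lies 6.0 kcal/mol above the start. The twist-boat faces a return barrier of 5.3 kcal/mol.

A: How did the forecast fare?

B: The forecast of 10.5 kcal/mol for the barrier ended up 0.8 kcal/mol too low. For the end minus the start the forecast was 5.5 kcal/mol, 0.5 kcal/mol too low.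

A: Does this path reach the other chair?

B: This is the first leg of a ring inversion; the way on to the other chair was not computed.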